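Question: for the fragmentation `N#[C:6][NH:1][CH2:9][NH2:5]>>[NH:1]=[CH2:9].N#[C:6][NH2:5]`, which bonds change, and how high is the barrier at each of the three levels applied to it?

Answer. N5-C6 forms, while N1-C6 breaks and C9-N5 breaks; C9-N1 rises to a double bond. In the reactant `N#[C:6][NH:1][CH2:9][NH2:5]` the methylene carbon C9 links two nitrogen atoms. N1 carries the cyano carbon C6 and a hydrogen, and N5 is the nitrogen of the terminal amino group. The products are `[NH:1]=[CH2:9]` and `N#[C:6][NH2:5]`. Reading the two sides against each other, the cyano group leaves N1 and arrives on N5, and N5 is released from C9. No hydrogen changes its place: N1 keeps its one hydrogen and N5 keeps its two. The atoms involved are N1, C9, N5 and C6, and at the saddle point these reacting atoms form a ring of four atoms.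

Two questions are open. How high does this saddle point lie above the reactant? What does the step cost from one end of the path to the other?

A convention is needed for the energies: unless something else is named, an energy here is an electronic energy at B3LYP-D3(BJ)/def2-SVP in the gas phase, and a barrier is counted from the minimum at the reactant end of the path. The saddle point and the minima on both sides of it were optimised at B3LYP-D3(BJ)/def2-SVP, and the two further levels are single points on those structures.

For the geometry's own level the calculation finds a barrier of 72.6 kcal/mol in electronic energy above the minimum at the reactant end of the path at B3LYP-D3(BJ)/def2-SVP in the gas phase. Between reactant and the pair of products it has a reaction energy of 12.4 kcal/mol in electronic energy between the minima at the two ends of the path at B3LYP-D3(BJ)/def2-SVP in the gas phase.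

Now the first set of single points. The climb to the saddle point comes out as a barrier of 76.9 kcal/mol in electronic energy above the minimum at the reactant end of the path at M06-2X/def2-TZVP//B3LYP-D3(BJ)/def2-SVP in the gas phase. Set against the starting level, in electronic energy in the gas phase, the change from B3LYP-D3(BJ)/def2-SVP to M06-2X/def2-TZVP//B3LYP-D3(BJ)/def2-SVP raises the barrier, counted from the minimum at the reactant end of the path, by 4.3 kcal/mol. The step as a whole has a reaction energy of 14.1 kcal/mol in electronic energy between the minima at the two ends of the path at M06-2X/def2-TZVP//B3LYP-D3(BJ)/def2-SVP in the gas phase.

One set of single points remains. Across the step it yields a reaction energy of 12.5 kcal/mol in electronic energy between the minima at the two ends of the path at ωB97M-V/def2-TZVP//B3LYP-D3(BJ)/def2-SVP in the gas phase. For the saddle point the result is a barrier of 75.1 kcal/mol in electronic energy above the minimum at the reactant end of the path at ωB97M-V/def2-TZVP//B3LYP-D3(BJ)/def2-SVP in the gas phase. As for the shift, in electronic energy in the gas phase, the change from B3LYP-D3(BJ)/def2-SVP to ωB97M-V/def2-TZVP//B3LYP-D3(BJ)/def2-SVP raises the barrier, counted from the minimum at the reactant end of the path, by 2.4 kcal/mol.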